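At the reactant end of the path stand two molecules, and every bond that is going to change is still as drawn on the left of this scheme: `O=[N+]([O-])c1ccc([C:2]#[N+:9][CH2-:4])cc1.c1cc([C:6]#[CH:3])co1>>O=[N+]([O-])c1ccc([C:2]2=[N:9][CH2:4][CH:3]=[C:6]2c2ccoc2)cc1`.

On the left, C2 carries the aryl ring with its nitro group and is drawn with a triple bond to N9, which bears a formal positive charge. N9 is joined to C4, a methylene end with a formal negative charge. In the second molecule C6 and C3 are drawn with a triple bond between them: C3 bears a hydrogen, and C6 bears the furan ring. On the right, C2 is drawn with a double bond to N9 and is joined to C6, and C4 is joined to C3. Two bonds form, C2-C6 and C4-C3, and C6-C3 is drawn triple on the left and double on the right. The product holds a five-membered ring with one nitrogen in it. The aryl ring, the nitro group and the furan ring are drawn alike on both sides.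

As drawn, from left to right, this step is a 1,3-dipolar cycloaddition of a nitrile ylide to an alkyne.

Two conventions apply from here on. What follows is electronic energy at B3LYP-D3(BJ)/def2-SVP in the gas phase wherever nothing else is named, with each barrier counted from the complex of the two partners. By bond order is meant the Wiberg bond order in the IAO basis, by charge the IAO charge. The atoms to look at are C2 and C6 on one side, C4 and C3 on the other. 2% into the stretch of the path in which the bonds change, the electronic energy at B3LYP-D3(BJ)/def2-SVP in the gas phase stands at 9.3 kcal/mol above the complex of the two partners; C2-C6 is 2.78 Å long (bond order 0.04), C4-C3 is 2.66 Å long (0.08).

Where does the transition state lie? The transition state lies at 23% of the stretch of the path in which the bonds change.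

How high does it stand? The climb comes to a barrier of 12.9 kcal/mol in electronic energy above the complex of the two partners at B3LYP-D3(BJ)/def2-SVP in the gas phase. Beside it stands a barrier of 15.7 kcal/mol in electronic energy above the complex of the two partners at ωB97M-V/def2-TZVP//B3LYP-D3(BJ)/def2-SVP in the gas phase.

How far have the bond changes come at the transition state? Judged by how far the bond changes have come at the transition state, 19% on average (under 40% early, over 60% late), the transition state is early; the per cent of the stretch says where it lies on the way, which is another measure.

The path runs in one stage. Do the two new bonds change together or one after the other? Along the path C2-C6 lags behind C4-C3.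

At what point of the stretch does each new bond reach the middle of its change? C4-C3 reaches half of its change at 39% of the stretch of the path in which the bonds change, and C2-C6 reaches half of its change at 61% of that stretch.

Now back to C2-C6 and C4-C3 themselves. 75% into the stretch of the path in which the bonds change, the electronic energy at B3LYP-D3(BJ)/def2-SVP in the gas phase stands at 33.4 kcal/mol below the complex of the two partners; C2-C6 is 2.01 Å long (bond order 0.69), C4-C3 is 1.64 Å long (0.94). The point at 75% of that stretch is not the path's end: its energy stands 48.7 kcal/mol above the minimum at the product end of the path. For the step the calculation gives a -82.1 kcal/mol reaction energy in electronic energy between the minima at the two ends of the path at B3LYP-D3(BJ)/def2-SVP in the gas phase. B3LYP-D3(BJ)/def2-SVP puts this step's reaction energy too high: on the same geometries ωB97M-V/def2-TZVP gives -89.3 kcal/mol.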